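Draw the two starting materials side by side: `[CH2:2]=[CH:3][CH2:4][O:9][C:1](=[CH2:7])C1CCCC1` and `[CH2:2]=[CH:3][CH2:4][O:9][C:1](=[CH2:7])c1ccc(C)cc1`. Each is an allyl vinyl ether, and the one thing that differs is the group on C1: a cyclopentyl ring in one, a 4-methylphenyl ring in the other. C1 is the vinyl carbon that carries O9 and is double-bonded to C7. Beyond O9 stands the allyl chain of C4, C3 and C2. In the rearrangement C7-C2 forms and O9-C4 breaks, while C1-O9 and C3-C4 rise to double bonds and C7-C1 and C2-C3 drop to single bonds. Each molecule ends as a ketone with C1 as its carbonyl carbon. The varied group therefore stands on an atom of the reacting ring, one that stays joined to both O9 and C7, and those two atoms are ends of the bonds that form and break. In each member the transition state is a boat, its ring made of the six reacting atoms.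

From the structures alone, the aryl ring should conjugate with the double bond between C1 and C7 in the reactant, and that should lower the reactant's energy. The forecaster reasoned that much of this conjugation would be lost at the transition state. It expected the ring to stabilize the starting point more than the saddle point, and it thought that this should raise the barrier somewhat. The cyclopentyl group was thought to offer no conjugation to the reactant. The forecaster pictured it giving inductive support to positive character developing at C1. The forecaster concluded that the cyclopentyl member would have the lower barrier and estimated the gap.

Unless something else is named, an energy here is an electronic energy at ωB97M-V/def2-TZVP on geometries from B3LYP-D3(BJ)/def2-SVP in the gas phase, and a barrier is counted from the reactant at its lowest located minimum. The blind forecast that the cyclopentyl member would have the lower barrier does not hold: the barrier in electronic energy above the reactant at its lowest located minimum at ωB97M-V/def2-TZVP//B3LYP-D3(BJ)/def2-SVP in the gas phase for the 4-methylphenyl member, 34.2 kcal/mol, is lower than that for the cyclopentyl member, 36.8 kcal/mol. On the size of the gap, the blind forecast of 1.5 kcal/mol for the gap by which the cyclopentyl member would lie below the other, both barriers taken in electronic energy above the reactant at its lowest located minimum at ωB97M-V/def2-TZVP//B3LYP-D3(BJ)/def2-SVP in the gas phase, came out 4.1 kcal/mol too large. In the calculation, the barrier in electronic energy above the reactant at its lowest located minimum at ωB97M-V/def2-TZVP//B3LYP-D3(BJ)/def2-SVP in the gas phase of the cyclopentyl member lies 2.6 kcal/mol above that of the 4-methylphenyl member.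

Look then at the neighbours of C1, namely C7 and O9, and at C7-C2 and O9-C4. By bond order is meant the Wiberg bond order in the IAO basis, at B3LYP-D3(BJ)/def2-SVP. The two members are about the same in the C7-C2 distance, the O9-C4 distance, the share of its change in bond order that C7-C2 has made and the share of its change in bond order that O9-C4 has made, all at the transition state. Set the two bonds against each other in each transition state: at the transition state of the cyclopentyl member, O9-C4 is further along than C7-C2, and at the transition state of the 4-methylphenyl member, C7-C2 is less advanced than O9-C4. The transition state is central in both members.

At the end of the step stand the ketones `C=CCCC(=O)C1CCCC1` and `C=CCCC(=O)c1ccc(C)cc1`, and the reaction energy in electronic energy between the separate, relaxed molecules of the two sides at ωB97M-V/def2-TZVP//B3LYP-D3(BJ)/def2-SVP in the gas phase for the 4-methylphenyl member, -21.3 kcal/mol, and that for the cyclopentyl member, -21.3 kcal/mol, are about the same. With the method used for the geometries, the barrier in electronic energy above the reactant at its lowest located minimum at B3LYP-D3(BJ)/def2-SVP in the gas phase for the 4-methylphenyl member, 28.6 kcal/mol, is lower than that for the cyclopentyl member, 30.5 kcal/mol.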